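`COC[CH2:6][OH:9].C[N:8]=[CH2:3]>>COC[CH:6]=[O:9].C[NH:8][CH3:3]`

`Fc1cc(F)cc([CH2:6][OH:9])c1.C[N:8]=[CH2:3]>>Fc1cc(F)cc([CH:6]=[O:9])c1.C[NH:8][CH3:3]`

The pair shown is made of two reactions of a single class: from left to right as drawn, an uncatalysed transfer of two hydrogens from an alcohol to an imine each time.

Both reactions have the same imine on the left-hand side, with N8 double-bonded to the methylene carbon C3 and bearing a methyl group, and the same amine on the right-hand side, in which N8 carries two methyl groups and the former H9. Beside the imine on the left stands a primary alcohol, with C6 holding H6 and the hydroxyl oxygen O9, and O9 holding H9. Beside the amine on the right stands an aldehyde, with C6 double-bonded to O9. Two bonds form in each reaction: H6-C3 and H9-N8. Two bonds break: H6-C6 and O9-H9. C6-O9 rises to a double bond, and C3-N8 drops to a single bond. The one group that is changed sits directly on C6, an atom whose bonds change, on both sides of each reaction. In the methoxymethyl member it is the methoxymethyl group: its methylene carbon is bonded to C6, and its oxygen stands further off. In the 3,5-difluorophenyl member it is the 3,5-difluorophenyl ring: a ring carbon is bonded to C6, and the two fluorine atoms stand further off.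

Right-hand side less left-hand side, taken between the separate, relaxed molecules of the two sides: that is either member's reaction energy; only the kind of energy changes; level and medium stay B3LYP-D3(BJ)/def2-SVP and the gas phase; lower means more negative or less positive, and a lower member is named only where the two differ by more than 1.0 kcal/mol; reactants and products keep the structures optimised at B3LYP-D3(BJ)/def2-SVP, where their harmonic frequencies are computed as well; in the free energies the temperature is 298.15 K and each molecule is an ideal gas at 1 atm.

The methoxymethyl member has a reaction energy of -4.8 kcal/mol in electronic energy, the 3,5-difluorophenyl member one of -11.6 kcal/mol; the 3,5-difluorophenyl member's reaction energy is the lower of the two, by 6.8 kcal/mol.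

In free energy the reaction energy of the methoxymethyl member is -5.3 kcal/mol and that of the 3,5-difluorophenyl member -11.2 kcal/mol; the two differ by 5.9 kcal/mol, with the 3,5-difluorophenyl member the lower.

Run the 3,5-difluorophenyl member's reaction forwards and the methoxymethyl member's backwards, on paper: the energy of that exchange is the 3,5-difluorophenyl member's reaction energy less the methoxymethyl member's.

The shifts from electronic energy to free energy are -0.5 kcal/mol (the methoxymethyl member) and +0.4 kcal/mol (the 3,5-difluorophenyl member); with its sign, the difference is -6.8 kcal/mol before and -5.9 kcal/mol after the change, 0.9 kcal/mol apart.

The count for this class covers 133 pairs built from 123 reactions: the median shift of a reaction energy is 0.5 kcal/mol in size, the median change of a difference 0.3 kcal/mol; eight in ten differences change by 0.8 kcal/mol or less; for the 91 pairs that can be ranked in electronic energy, the ranking in free energy is the same in 87, reversed in none and too close to call in 4; that count includes this pair.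

Looking ahead to the next pair of this class, the difference in free energy can be put equal to the one in electronic energy, a rule that is off by 0.8 kcal/mol or less eight times out of ten; the ranking is kept in 87 of 91 ranked pairs; one reaction energy alone shifts by 0.5 kcal/mol in the median, more than the 0.3 kcal/mol of a difference but short of double; agreement between the two settings is counted; the accuracy of the harmonic treatment is a separate matter.

In this pair the difference changes by 0.9 kcal/mol, outside the rule's 0.8 kcal/mol; the 3,5-difluorophenyl member stays the lower member, in electronic energy and in free energy.

How often such an estimate holds was counted on some computed cases of the class; for further cases it may hold less often.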